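`CC(C)(C)[N+:7](=[CH2:6])[O-:5].CO[C:8]#[C:3]C`

The nitrone carbon C6 is an unsubstituted methylene, and N7 next to it carries a tert-butyl group and O5, with a formal positive charge on N7 and a formal negative charge on O5. On the alkyne, C8 bears a methoxy group and C3 bears a methyl group. Drawn with labels, the step is `CC(C)(C)[N+:7](=[CH2:6])[O-:5].CO[C:8]#[C:3]C>>CO[C:8]1=[C:3](C)[O:5][N:7](C(C)(C)C)[CH2:6]1`. The step drawn here, read from left to right, is a 1,3-dipolar cycloaddition of a nitrone to an alkyne. C6-C8 and O5-C3 form, and a five-membered ring closes. C6-N7 drops to a single bond, and C8-C3 drops to a double bond.

The forecaster reasoned that the methoxy group would push electron density toward C3. It reasoned that C3 would then be the nucleophilic end of the alkyne and C8 the end with positive character. The forecaster judged C6 the electrophilic end of the dipole and O5 the nucleophilic one. The electronically preferred pairing would then put C6 on C3. The forecaster concluded that the drawn pairing was mismatched and expected a barrier somewhat above that of a well-matched addition. Bending the alkyne at both carbons should add some further cost. For the reaction energy, the forecaster expected a large gain from the two new single bonds. The lost stabilisation of the nitrone and the weak nitrogen-oxygen single bond were expected to temper that gain.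

What follows is electronic energy at ωB97M-V/def2-TZVP on geometries from B3LYP-D3(BJ)/def2-SVP in the gas phase, with each barrier counted from the separated molecules, wherever nothing else is named. The calculation finds a 13.0 kcal/mol barrier at ωB97M-V/def2-TZVP//B3LYP-D3(BJ)/def2-SVP in the gas phase, in electronic energy, above the separated molecules. The blind forecast of 19.0 kcal/mol for the barrier in electronic energy above the separated molecules at ωB97M-V/def2-TZVP//B3LYP-D3(BJ)/def2-SVP in the gas phase turned out 6.0 kcal/mol too high.

That figure is one of several for the same saddle point. Zero-point energy is the vibrational energy that a molecule keeps even in its lowest vibrational state. With that term included, the saddle point stands at a 14.2 kcal/mol barrier at ωB97M-V/def2-TZVP//B3LYP-D3(BJ)/def2-SVP in the gas phase, in electronic energy with zero-point energy, above the separated molecules. Enthalpy brings a 13.5 kcal/mol barrier at ωB97M-V/def2-TZVP//B3LYP-D3(BJ)/def2-SVP in the gas phase, in enthalpy, above the separated molecules. Free energy gives a 27.6 kcal/mol barrier at ωB97M-V/def2-TZVP//B3LYP-D3(BJ)/def2-SVP in the gas phase, in free energy (harmonic, 1 atm), above the separated molecules. The Grimme treatment of the low modes gives a 27.8 kcal/mol barrier at ωB97M-V/def2-TZVP//B3LYP-D3(BJ)/def2-SVP in the gas phase, in free energy (low modes after Grimme, 1 atm), above the separated molecules. A change of standard state brings a 25.7 kcal/mol barrier at ωB97M-V/def2-TZVP//B3LYP-D3(BJ)/def2-SVP in the gas phase, in free energy (harmonic, 1 M), above the separated molecules. Its companion figure is a 25.9 kcal/mol barrier at ωB97M-V/def2-TZVP//B3LYP-D3(BJ)/def2-SVP in the gas phase, in free energy (low modes after Grimme, 1 M), above the separated molecules.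

All of these count from the separated molecules. The two partners also form a complex at the reactant end of the path, and that minimum offers a second starting point. From it the calculation yields an 18.9 kcal/mol barrier at ωB97M-V/def2-TZVP//B3LYP-D3(BJ)/def2-SVP in the gas phase, in electronic energy, above the complex of the two partners. Free energy from the same minimum gives a 22.1 kcal/mol barrier at ωB97M-V/def2-TZVP//B3LYP-D3(BJ)/def2-SVP in the gas phase, in free energy (harmonic, 1 atm), above the complex of the two partners.

Now for where the step leads, the isoxazoline ring of the product. The path ends with a -47.4 kcal/mol reaction energy at ωB97M-V/def2-TZVP//B3LYP-D3(BJ)/def2-SVP in the gas phase, in electronic energy, between the minima at the two ends of the path. A second figure stands at a -43.1 kcal/mol reaction energy at B3LYP-D3(BJ)/def2-SVP in the gas phase, in electronic energy, between the minima at the two ends of the path. The separated molecules yield a -54.2 kcal/mol reaction energy at ωB97M-V/def2-TZVP//B3LYP-D3(BJ)/def2-SVP in the gas phase, in electronic energy, between the separate, relaxed molecules of the two sides. The blind forecast of -45.0 kcal/mol for the reaction energy in electronic energy between the separate, relaxed molecules of the two sides at ωB97M-V/def2-TZVP//B3LYP-D3(BJ)/def2-SVP in the gas phase turned out 9.2 kcal/mol too high.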